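`O=[S:10]1(=O)[CH2:3][CH:7]=[CH:2][CH:9]=[C:8](Cc2ccccc2)[CH2:6]1`

C3-S10 and C6-S10 are the two bonds that have to break in `O=[S:10]1(=O)[CH2:3][CH:7]=[CH:2][CH:9]=[C:8](Cc2ccccc2)[CH2:6]1>>O=[S:10]=O.c1ccc(C[C:8](/[CH:9]=[CH:2]\[CH:7]=[CH2:3])=[CH2:6])cc1`. The step drawn here, read from left to right, is a cheletropic loss of sulfur dioxide from a 2,7-dihydrothiepine 1,1-dioxide to a hexa-1,3,5-triene whose middle double bond is cis along the chain.

The left side is a single molecule, `O=[S:10]1(=O)[CH2:3][CH:7]=[CH:2][CH:9]=[C:8](Cc2ccccc2)[CH2:6]1`, a seven-membered ring of one sulfur and six carbons. The sulfur, S10, carries two oxygens, each by a double bond, and its two ring bonds run to the methylene carbons C3 and C6. C3 is joined to C7 and C6 to C8. The ring's double bonds are C7-C2 and C9-C8, with the single bond C2-C9 between them. C7, C2 and C9 each carry one hydrogen. C8 carries none; its third partner is a benzyl group, a methylene linked to a phenyl ring. The two bonds to sulfur therefore differ as drawn: C3-S10 has a carbon bearing a hydrogen next door at C7, while C6-S10 has the benzyl-bearing C8 next door.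

The right side is two separate molecules. One is sulfur dioxide, `O=[S:10]=O`, which is S10 with both its oxygens and with no bond left to carbon. The other is `[CH2:3]=[CH:7]/[CH:2]=[CH:9]\[C:8](=[CH2:6])Cc1ccccc1`, an open chain that runs C3, C7, C2, C9, C8, C6, with a methylene end at C3 and another at C6. The benzyl group now stands one carbon in from the C6 end. No two atoms are bonded here that were unbonded on the left. C3-C7 rises to a double bond, C2-C9 rises to a double bond and C8-C6 rises to a double bond. C7-C2 drops to a single bond and C9-C8 drops to a single bond.

The energies are electronic, in the gas phase; both levels are run on one set of geometries, from B3LYP-D3(BJ)/def2-SVP; by reaction energy is meant the difference between the separate, relaxed molecules of the two sides. This step's reaction energy is 7.5 kcal/mol at B3LYP/def2-SVP and 17.2 kcal/mol at B3LYP-D3(BJ)/def2-SVP: a shift of +9.7 kcal/mol. Within the class, over 137 counted steps, the median shift is +8.9 kcal/mol, with eight of ten between +8.4 kcal/mol and +9.9 kcal/mol; this step, one of those counted, lies inside that span. For a further step in this class, the class's rule gives that step's reaction energy at B3LYP-D3(BJ)/def2-SVP as the one at B3LYP/def2-SVP plus 8.9 kcal/mol, allowing 1.0 kcal/mol, as far as that span reaches from the median; what the margin covers is the shift's spread among the counted steps, not the error of either level. Applied to this step, the rule turns 7.5 kcal/mol into 16.4 kcal/mol (plus 8.9 kcal/mol), where B3LYP-D3(BJ)/def2-SVP gives 17.2 kcal/mol, a gap of 0.8 kcal/mol, inside the margin; the rule aside, 9.7 kcal/mol separates the value at B3LYP/def2-SVP from the value at B3LYP-D3(BJ)/def2-SVP.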